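`c1coc([S@@:5]([CH2:1][CH:8]=[CH2:3])=[O:7])n1`

The ring of five atoms in which the bonds change runs through S5, C1, C8, C3 and O7 of this step: `c1coc([S@@:5]([CH2:1][CH:8]=[CH2:3])=[O:7])n1>>c1coc([S:5][O:7][CH2:3][CH:8]=[CH2:1])n1`. The step drawn here, read from left to right, is a [2,3]-sigmatropic rearrangement of an allylic sulfoxide or selenoxide (the Mislow-Evans type). In the reactant C1 is bonded to S5 and O7 is doubly bonded to S5. In the product C3 is bonded to O7, and S5 keeps O7 and its heterocycle. So C3-O7 forms and C1-S5 breaks in the same step. S5-O7 drops to a single bond, C8-C1 rises to a double bond, and C3-C8 drops to a single bond.

A chemist reading this wants one number for the climb, but two things are open. How high is the saddle point? And how does that height read with each kind of energy and from each starting point?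

For the energies, the level is ωB97M-V/def2-TZVP//B3LYP-D3(BJ)/def2-SVP in the gas phase and the energies are given in electronic energy, unless something else is named; a barrier is counted from the reactant at its lowest located minimum. The calculation finds a barrier in electronic energy above the reactant at its lowest located minimum at ωB97M-V/def2-TZVP//B3LYP-D3(BJ)/def2-SVP in the gas phase that comes to 22.6 kcal/mol.

Now take the corrections one at a time, in the order they are usually put on a bare energy. Next comes a barrier in electronic energy with zero-point energy above the reactant at its lowest located minimum at ωB97M-V/def2-TZVP//B3LYP-D3(BJ)/def2-SVP in the gas phase that comes to 22.0 kcal/mol. The step then shows a barrier in enthalpy above the reactant at its lowest located minimum at ωB97M-V/def2-TZVP//B3LYP-D3(BJ)/def2-SVP in the gas phase that comes to 21.5 kcal/mol. Going from electronic energy to enthalpy at B3LYP-D3(BJ)/def2-SVP in the gas phase lowers the barrier, counted from the reactant at its lowest located minimum, by 1.1 kcal/mol.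

The free energy of activation is the gap in Gibbs free energy between the transition state and the reactant, and it is the quantity that enters a rate. Here the computed value is a barrier in free energy (harmonic, 1 atm) above the reactant at its lowest located minimum at ωB97M-V/def2-TZVP//B3LYP-D3(BJ)/def2-SVP in the gas phase that comes to 23.1 kcal/mol. Two further settings belong to free energy: the treatment of low modes and the standard state. With the low modes treated differently, the step has a barrier in free energy (low modes after Grimme, 1 atm) above the reactant at its lowest located minimum at ωB97M-V/def2-TZVP//B3LYP-D3(BJ)/def2-SVP in the gas phase that comes to 22.7 kcal/mol. The other standard state brings a barrier in free energy (harmonic, 1 M) above the reactant at its lowest located minimum at ωB97M-V/def2-TZVP//B3LYP-D3(BJ)/def2-SVP in the gas phase that comes to 23.1 kcal/mol. Both changes applied at once give a barrier in free energy (low modes after Grimme, 1 M) above the reactant at its lowest located minimum at ωB97M-V/def2-TZVP//B3LYP-D3(BJ)/def2-SVP in the gas phase that comes to 22.7 kcal/mol.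

Where does the count start? One molecule reacts here, so the count runs from that molecule alone. Which minimum does the path itself start from? Counted along the path, the step shows a barrier in electronic energy above the minimum at the reactant end of the path at ωB97M-V/def2-TZVP//B3LYP-D3(BJ)/def2-SVP in the gas phase that comes to 21.8 kcal/mol.

Where does the step lead? The step has a reaction energy in electronic energy between the minima at the two ends of the path at ωB97M-V/def2-TZVP//B3LYP-D3(BJ)/def2-SVP in the gas phase that comes to -4.0 kcal/mol. The step also shows a reaction energy in electronic energy between the minima at the two ends of the path at B3LYP-D3(BJ)/def2-SVP in the gas phase that comes to -15.1 kcal/mol.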